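`O=c1o[cH:6][c:1](C(F)(F)F)[cH:4][cH:8]1.CC(C)(C)[C:7]#[CH:5]>>CC(C)(C)[C:7]1=[CH:5][C@H:6]2OC(=O)[C@@H:8]1[CH:4]=[C:1]2C(F)(F)F`

`O=c1o[cH:6][c:1](C(F)(F)F)[cH:4][cH:8]1.CO[C:7]#[CH:5]>>CO[C:7]1=[CH:5][C@@H:6]2OC(=O)[C@H:8]1[CH:4]=[C:1]2C(F)(F)F`

One class holds both reactions shown: taken from left to right as drawn, either one is a Diels-Alder reaction of a 2-pyrone with an alkyne.

Both reactions start from the same pyrone, with the trifluoromethyl group on C1 and a hydrogen on each of C4, C6 and C8, and both pair it with an alkyne that has a hydrogen on C5 and a substituent on C7. The left-hand side is these two separate molecules; the right-hand side is one molecule holding every atom of both. Two new bonds appear, the same in each member: C8-C7 forms and C6-C5 forms. No bond breaks outright. C7-C5 is a triple bond on the left-hand side and a double bond on the right-hand side. In the pyrone as I draw it, C1-C6 and C8-C4 are double bonds, and on the right-hand side both are single. C4-C1 is single on the left-hand side and double on the right-hand side. C6 and C8 end up as bridgeheads, joined by three two-atom bridges: C5 and C7, C1 and C4, and the ring oxygen with the carbonyl carbon. The one thing I swap is the group on C7: the tert-butyl member has a tert-butyl group there, bonded through its quaternary carbon, and the methoxy member has a methoxy group, bonded through oxygen. That group sits on C7 on both sides, directly on an atom whose bonds change; on the right-hand side, C7 carries it alongside the double bond to C5 and the new bond to C8.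

The structures of reactants and products were optimised once, at B3LYP-D3(BJ)/def2-SVP, and both levels use them; what is compared throughout is the electronic reaction energy in the gas phase; a difference of 1.0 kcal/mol or less is too close to call; above that, the lower reaction energy is the more negative or less positive one; a reaction energy is, for both members, the difference between the separate, relaxed molecules of the two sides, left-hand side subtracted from right-hand side.

Taken at B3LYP-D3(BJ)/def2-SVP, the reaction energy is -39.8 kcal/mol in the tert-butyl member's case and -49.4 kcal/mol in the methoxy member's; the two differ by 9.6 kcal/mol, with the methoxy member the lower.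

For the reaction energy at ωB97M-V/def2-TZVP the calculation returns -41.5 kcal/mol for the tert-butyl member and -51.7 kcal/mol for the methoxy member; the difference comes to 10.2 kcal/mol, and the lower value belongs to the methoxy member.

On paper, the methoxy member's reaction forwards and the tert-butyl member's backwards add up to an exchange, whose energy is the methoxy member's reaction energy less the tert-butyl member's.

From B3LYP-D3(BJ)/def2-SVP to ωB97M-V/def2-TZVP, -1.7 kcal/mol is the shift of the tert-butyl member's reaction energy and -2.3 kcal/mol that of the methoxy member's; that takes the difference from -9.6 kcal/mol to -10.2 kcal/mol: a change of 0.6 kcal/mol.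

Within the class (550 counted pairs from 320 reactions), by size, reaction energies shift by 2.0 kcal/mol in the median and differences change by 0.4 kcal/mol; eight in ten differences change by no more than 0.9 kcal/mol; for the 430 pairs that can be ranked at B3LYP-D3(BJ)/def2-SVP, the ranking at ωB97M-V/def2-TZVP is the same in 405, reversed in none and too close to call in 25; this pair is one of the pairs counted for the class.

For a pair of the class that was not counted, carry the difference at B3LYP-D3(BJ)/def2-SVP over unchanged; eight times out of ten the difference at ωB97M-V/def2-TZVP lies within 0.9 kcal/mol of that; of the 430 ranked pairs the ranking survives in 405; one reaction energy alone shifts by 2.0 kcal/mol in the median, at least double the 0.4 kcal/mol of a difference; the 0.9 kcal/mol reflects how the differences scatter, not how accurate either level is.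

Carried over unchanged, this pair's difference would be off by 0.6 kcal/mol, within the 0.9 kcal/mol allowed; the methoxy member stays the lower member, at B3LYP-D3(BJ)/def2-SVP and at ωB97M-V/def2-TZVP.

How often such an estimate holds was counted on some computed cases of the class; for further cases it may hold less often.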